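`Oc1cccc2c1CCc1[c:2]c(c(C)c(OC)c1O2)OC[CH:7]=[CH2:6]`

Note to self: how high is the barrier for joining C6 to C2 in this molecule, and where does the step finish?

The step as drawn: `Oc1cccc2c1CCc1[c:2]c(c(C)c(OC)c1O2)OC[CH:7]=[CH2:6]>>[c:2]12c3c(c(OC)c(C)c1OC[CH:7][CH2:6]2)Oc1cccc(O)c1CC3`

The change drawn is a closure of a six-membered ring by an aryl radical on an allyl group.

Reading the reactant: C2 is the ring carbon with the open valence and no hydrogen. One neighbour of C2 carries the allyl oxygen, and the other carries a methylene of the two-carbon bridge. Past the oxygen-bearing carbon come the methyl group and then the methoxy group. C6 is the terminal methylene of the allyl group, C7 is its inner carbon, and a further methylene links C7 to the oxygen. Between reactant and product, C6-C2 forms and C6-C7 becomes a single bond. In the product, C7 carries the open valence.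

Two questions on geometry. How does the double bond compare between the reactant and the transition state? And how long is the forming bond at the transition state?

The calculated geometries have C6-C7 measuring 1.32 Å in the path's first minimum and C6-C7 measuring 1.34 Å at the saddle. The forming bond shows C6-C2 at 2.33 Å at the saddle point. The new ring has C6-C2 measuring 1.51 Å at the path's end and C6-C7 measuring 1.48 Å at the product end of the path.

Now the energy. Gas-phase electronic energy is meant, measured from the path's first minimum. The origin of both energies and geometries is OrbMol v2, which is a neural network potential.

How high is the climb? This ring closure has a barrier of 7.5 kcal/mol. A single initial conformer stands behind the barrier.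

And where does the step finish? The calculation puts it at a reaction energy of -38.6 kcal/mol between the minima at either end. The potential stands in for ωB97M-V with def2-TZVPD.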